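The groups at the reacting atoms stand in the drawing: `CS[C@@H]1C[C@H:7]2[C:3](=O)[O:8][C@@H:1]1[CH:4]=[CH:9]2>>O=[C:3]=[O:8].CS[C@@H]1C[CH:7]=[CH:9][CH:4]=[CH:1]1`. As drawn, from left to right, this step is a retro-Diels-Alder loss of carbon dioxide from the bicyclic adduct of a 2-pyrone and an alkene.

What sits on the reacting atoms of the reactant? C7 carries the carbonyl carbon C3, the alkene carbon C9, a ring methylene and one hydrogen. C1 carries the ester oxygen O8, the alkene carbon C4, one hydrogen and the ring carbon that bears the methylthio group.

How are C7 and C1 linked? Three bridges join them: the ester group through C3 and O8, the double bond between C9 and C4, and the saturated pair of the methylene and the sulfur-bearing carbon.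

Which bonds are gone on the product side? C7-C3 breaks and C1-O8 breaks, and these two cuts free the ester bridge. O8-C3 rises to a double bond, and C3, O8 and the carbonyl oxygen make up the carbon dioxide.

What is new in the ring that remains? No new bond joins atoms that were apart in the reactant. C7-C9 rises to a double bond, C4-C1 rises to a double bond, and C9-C4 drops to a single bond. The other product is a six-membered carbon ring with two double bonds and the methylthio group.

Each reaction energy is taken between the separate, relaxed molecules of the two sides; electronic energies in the gas phase are used throughout; only the level of the energy changes: the geometries are those of B3LYP-D3(BJ)/def2-SVP. From M06-2X/def2-TZVP to ωB97M-V/def2-TZVP this step's reaction energy goes from -5.1 kcal/mol to -3.1 kcal/mol; the shift is +2.0 kcal/mol. Within the class, over 384 counted steps, the median shift is +1.8 kcal/mol and eight of ten fall between +1.4 kcal/mol and +2.4 kcal/mol; this step, one of those counted, lies inside that span. For a further step of this class, the class's rule gives its reaction energy at ωB97M-V/def2-TZVP as the one at M06-2X/def2-TZVP plus 1.8 kcal/mol, usually to within 0.6 kcal/mol (how far the span above reaches from its median); the margin tells how well the one level can stand in for the other in this class, not how accurate either is. For this step the rule yields -5.1 kcal/mol plus 1.8 kcal/mol, that is -3.3 kcal/mol; the value computed at ωB97M-V/def2-TZVP is -3.1 kcal/mol, 0.2 kcal/mol away, inside the margin.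

How often such an estimate holds was counted on some computed cases of the class; for further cases it may hold less often.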